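`O=[S@:1]1[O:2][CH2:7][CH:3]=[CH:6][C@H:8]1c1ccc(F)cc1`

A para-fluorophenyl group and one hydrogen sit on C8 of `O=[S@:1]1[O:2][CH2:7][CH:3]=[CH:6][C@H:8]1c1ccc(F)cc1`, and C8 is bonded to S1 in a six-membered ring that runs S1, O2, C7, C3, C6, C8. Besides ring atom O2, S1 carries a doubly bonded oxygen outside the ring. O2 is bonded to the methylene carbon C7, and C3 and C6 are the two carbons of the ring double bond, each with one hydrogen. S1 and C8 are both drawn as stereocentres. The step as drawn is `O=[S@:1]1[O:2][CH2:7][CH:3]=[CH:6][C@H:8]1c1ccc(F)cc1>>O=[S:1]=[O:2].Fc1ccc(/[CH:8]=[CH:6]\[CH:3]=[CH2:7])cc1`. As drawn, from left to right, this step is a retro-hetero-Diels-Alder loss of sulfur dioxide from a sultine to a diene. Two molecules stand on the product side. One is `O=[S:1]=[O:2]`, in which S1 holds O2 and the other oxygen by double bonds. The other is `Fc1ccc(/[CH:8]=[CH:6]\[CH:3]=[CH2:7])cc1`, an open-chain diene with the para-fluorophenyl group on its terminal carbon C8 and a methylene end at C7. Two bonds break: C8-S1 and C7-O2. O2-S1 rises to a double bond. C8-C6 and C3-C7 each rise to a double bond, and C6-C3 drops to a single bond. The new C8-C6 double bond is drawn cis, with the aryl group and C3 on the same side of it. Only the level of the energy changes: the geometries are those of B3LYP-D3(BJ)/def2-SVP; the energies are electronic, in the gas phase; each reaction energy is taken between the separate, relaxed molecules of the two sides. From B3LYP-D3(BJ)/def2-SVP to ωB97M-V/def2-TZVP this step's reaction energy goes from 14.7 kcal/mol to 8.8 kcal/mol: the reaction energy shifts by -5.9 kcal/mol. Within the class, over 326 counted steps, shifts run from -6.9 kcal/mol to -4.1 kcal/mol in eight cases of ten, with a median of -5.8 kcal/mol; this step, one of those counted, lies inside that span. For a further step of this class, the estimate of the reaction energy at ωB97M-V/def2-TZVP is the value at B3LYP-D3(BJ)/def2-SVP less 5.8 kcal/mol, usually to within 1.7 kcal/mol (how far the span above reaches from its median); that margin is on the change of level alone. For this step the rule yields 14.7 kcal/mol less 5.8 kcal/mol, that is 8.9 kcal/mol; the value computed at ωB97M-V/def2-TZVP is 8.8 kcal/mol, 0.1 kcal/mol away, inside the margin.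

How often such an estimate holds was counted on some computed cases of the class; for further cases it may hold less often.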